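In `C[BH-:8](C)[N+:6](c1ccc(Br)cc1)=[CH2:5]>>C[B:8](C)[N:6](c1ccc(Br)cc1)[CH3:5]` the bonds to make and break are these: H8-C5 has to form and B8-H8 has to break. The step drawn here, read from left to right, is a hydride shift from boron to carbon in the Lewis adduct of a borane and an imine. The step starts from the Lewis adduct of the borane and the imine, and the B-N bond stays; the saddle point and the path are computed here for that adduct alone, in the gas phase.

Now the left-hand molecule, atom by atom. B8 carries two methyl groups, H8 and a bond to N6, four bonds in all, and the drawing gives it the formal negative charge. N6 carries the formal positive charge: it has the single bond to B8, a double bond to C5, and a phenyl ring with a bromine para to N6. C5 is a methylene end, with two hydrogens of its own and N6 as its one heavy neighbour. H8 starts on one end of the chain B8, N6, C5 and ends on the other. In the product C5-N6 drops to a single bond, and C5, with the former H8 as its third hydrogen, is a methyl group on N6. B8 now bears three bonds, to its two methyl groups and N6; N6 bears three, to B8, C5 and the ring; neither atom has a formal charge.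

In this class one molecule passes through the saddle point; level, geometries and harmonic frequencies: B3LYP-D3(BJ)/def2-SVP, gas phase; both barriers count from the reactant at its lowest located minimum. The zero-point energy is the vibrational energy left at absolute zero; the saddle point's share less the starting point's is added to the electronic barrier. This step's barrier goes from 24.9 kcal/mol in electronic energy to 23.2 kcal/mol with zero-point energy: by -1.7 kcal/mol. The corrections of 108 counted steps of the class have a median of -1.4 kcal/mol; four fifths lie from -1.7 kcal/mol to -0.9 kcal/mol; the step told here lies at the lower end of that range. A margin of 0.5 kcal/mol around the electronic barrier less 1.4 kcal/mol took in at least four in five of these steps: keep it for a further step. The rule's answer for this step is 23.5 kcal/mol, the calculated barrier 23.2 kcal/mol; they part by 0.3 kcal/mol: inside the margin.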